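Begin with what the drawing fixes: `C/[N+:9]([CH2-:1])=[CH:8]/[C:2](C)=O.C=CC[CH:7]=[CH2:6]>>C=CC[C@H:7]1[C@@H:8]([C:2](C)=O)[N:9](C)[CH2:1][CH2:6]1`. C8 is double-bonded to the positive N9 and bears an acetyl group through C2. N9 also carries a methyl group, and C1 is a methylene end with a formal negative charge. On the other molecule, C7 bears an allyl group and C6 is the terminal carbon of its double bond. C8-C7 and C1-C6 are the new bonds, and C7-C6 and C8-N9 each drop to a single bond. The drawn product holds a five-membered ring.

As drawn, from left to right, this step is a 1,3-dipolar cycloaddition of an azomethine ylide to an alkene.

How high is the barrier of this step? Which kind of energy does that question mean, and from which zero is it counted? A number needs its terms stated first: unless something else is named, an energy here is an electronic energy at ωB97M-V/def2-TZVP on geometries from B3LYP-D3(BJ)/def2-SVP in the gas phase and a barrier is counted from the separated molecules. This exo transition state, with the acetyl carbonyl group s-cis to the reacting double bond beside it, carries a barrier of 5.1 kcal/mol at ωB97M-V/def2-TZVP//B3LYP-D3(BJ)/def2-SVP in the gas phase, in electronic energy, above the separated molecules.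

Is bare electronic energy the right quantity to accept? Zero-point energy is the vibrational energy that a molecule keeps even in its lowest vibrational state. With that term, the calculation reports a barrier of 6.8 kcal/mol at ωB97M-V/def2-TZVP//B3LYP-D3(BJ)/def2-SVP in the gas phase, in electronic energy with zero-point energy, above the separated molecules. The next kind of energy brings a barrier of 6.1 kcal/mol at ωB97M-V/def2-TZVP//B3LYP-D3(BJ)/def2-SVP in the gas phase, in enthalpy, above the separated molecules. Free energy then comes out as a barrier of 19.5 kcal/mol at ωB97M-V/def2-TZVP//B3LYP-D3(BJ)/def2-SVP in the gas phase, in free energy (harmonic, 1 atm), above the separated molecules.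

How much rests on the treatment of low modes? Low modes after Grimme give a barrier of 20.0 kcal/mol at ωB97M-V/def2-TZVP//B3LYP-D3(BJ)/def2-SVP in the gas phase, in free energy (low modes after Grimme, 1 atm), above the separated molecules. And how much rests on the standard state? Changing it in the harmonic count gives a barrier of 17.6 kcal/mol at ωB97M-V/def2-TZVP//B3LYP-D3(BJ)/def2-SVP in the gas phase, in free energy (harmonic, 1 M), above the separated molecules. The same change in the other count brings a barrier of 18.1 kcal/mol at ωB97M-V/def2-TZVP//B3LYP-D3(BJ)/def2-SVP in the gas phase, in free energy (low modes after Grimme, 1 M), above the separated molecules.

From where should the count start? Up to here the zero was the separated molecules. The two partners also form a complex, and that minimum at the reactant end of the path is a starting point of its own. From it, the electronic count comes to a barrier of 10.1 kcal/mol at ωB97M-V/def2-TZVP//B3LYP-D3(BJ)/def2-SVP in the gas phase, in electronic energy, above the complex of the two partners. The free-energy count from the same minimum is a barrier of 14.6 kcal/mol at ωB97M-V/def2-TZVP//B3LYP-D3(BJ)/def2-SVP in the gas phase, in free energy (harmonic, 1 atm), above the complex of the two partners.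

How far apart do the two zeros lie? Counted from the complex of the two partners the barrier in electronic energy at B3LYP-D3(BJ)/def2-SVP in the gas phase is 6.6 kcal/mol higher than counted from the separated molecules. One caution: in a basis of this size each partner borrows the other's basis functions once the two are close, which lowers the complex and the transition state by a few kcal/mol against the separated molecules (basis-set superposition).

Where does the step lead? The path closes with a reaction energy of -47.6 kcal/mol at ωB97M-V/def2-TZVP//B3LYP-D3(BJ)/def2-SVP in the gas phase, in electronic energy, between the minima at the two ends of the path. The calculation also gives a reaction energy of -40.5 kcal/mol at B3LYP-D3(BJ)/def2-SVP in the gas phase, in electronic energy, between the minima at the two ends of the path.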